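`[H]/N=[CH:7]\[C@@H:4](O)[C:9](=[O:2])[NH2:8]`

In the one reactant, C4 carries a hydroxyl group and a hydrogen and stands between two carbons: C7, the carbon of an imine, which bears a hydrogen, and C9, the carbonyl carbon of a primary amide, which bears O2 and the amide nitrogen N8: `[H]/N=[CH:7]\[C@@H:4](O)[C:9](=[O:2])[NH2:8]>>O[CH:4]=[C:9]=[O:2].[H]/N=[CH:7]\[NH2:8]`. Sorted by what happens to the bonds, this step stands with steps that start from one molecule, from two public data sets, recomputed at one level, in which likewise a carbon-nitrogen bond forms, a carbon-carbon bond breaks, a carbon-nitrogen bond breaks and a carbon-carbon single bond becomes a double bond. Membership goes by the changing bonds and by which of them share an atom, not by what else the molecule bears; the largest member has 10 non-hydrogen atoms. The reactant is an open chain of three carbons, C7, C4 and C9, with the imine at one end and the amide at the other. N8 and C7 are joined in it through C9 and C4 alone. One bond forms and two break: N8-C7 forms, while C4-C7 and C9-N8 break. In the same step C4-C9 rises to a double bond. At the saddle point C4, C7, N8 and C9 form a four-membered ring, and O2 lies outside it. Two molecules result. The new carbon-nitrogen bond belongs to formamidine `[H]/N=[CH:7]\[NH2:8]`, in which C7 bears a hydrogen, the imine nitrogen and the amino nitrogen N8. The new double bond belongs to the ketene `[O:2]=[C:9]=[CH:4]O`, in which C9 bears O2 and C4 by double bonds, and C4 bears the hydroxyl group and a hydrogen. The stereocentre drawn at C4 is gone in this ketene. Both barriers count from the minimum at the reactant end of the path, at B3LYP-D3(BJ)/def2-SVP in the gas phase, with geometries and harmonic frequencies of that level; in this class one molecule passes through the saddle point. Vibrations keep half a quantum each even at absolute zero: the zero-point energy; its change on the way to the saddle point goes into the barrier. This step's barrier is 76.3 kcal/mol in electronic energy and 74.1 kcal/mol with zero-point energy: a correction of -2.2 kcal/mol. 387 steps counted for the class: a median correction of -2.6 kcal/mol, four in five between -3.4 kcal/mol and -1.6 kcal/mol; this step's correction lies inside that range. To estimate a further step of this class, take 2.6 kcal/mol off its electronic barrier and expect to be within 1.0 kcal/mol, as for at least four in five counted steps. On this step the rule predicts 73.7 kcal/mol, the calculation finds 74.1 kcal/mol, 0.4 kcal/mol away, inside the margin.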